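`[CH:7]#[N+:5][O-:3].C/[CH:4]=[N:8]/c1ccccc1>>C[C@@H:4]1[O:3][N:5]=[CH:7][N:8]1c1ccccc1`

`Br[C:7]#[N+:5][O-:3].C/[CH:4]=[N:8]/c1ccccc1>>C[C@@H:4]1[O:3][N:5]=[C:7](Br)[N:8]1c1ccccc1`

Each of the two reactions drawn here, read from left to right, is a 1,3-dipolar cycloaddition of a nitrile oxide to an imine.

Swap one atom on the nitrile oxide and the hydrogen member becomes the bromo member: the hydrogen member has a hydrogen atom on C7, the bromo member a bromine atom there. That group sits directly on a reacting atom. C7 is one end of a new bond. The rest of the nitrile oxide is a short chain: C7 is triple-bonded to N5, which carries the formal positive charge, and N5 is singly bonded to O3, which carries the formal negative charge. The imine partner is the same molecule in both reactions. Its C4 bears a methyl group and a hydrogen, its N8 bears a phenyl ring, and C4 and N8 are joined by a double bond. Two bonds form in each reaction, C7-N8 and O3-C4, and no atom leaves. N8-C4 drops to a single bond, and C7-N5 ends up as a double bond. Each product is a five-membered ring of O3, N5, C7, N8 and C4. The methyl group stays on C4, the phenyl ring stays on N8, and the hydrogen or bromine stays on C7.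

At 1.0 kcal/mol or less a gap counts as too close to call; all barriers here come from one level, B3LYP-D3(BJ)/def2-SVP, in the gas phase; both members' barriers are counted from the separated molecules; one set of geometries, from B3LYP-D3(BJ)/def2-SVP, serves both kinds of energy, and the harmonic frequencies come from there too; a free energy here means 298.15 K and an ideal gas at 1 atm for every molecule; the free energy, unlike the electronic energy, counts that two separate molecules give up free motion to reach one saddle point.

In electronic energy, the hydrogen member has a barrier of 8.0 kcal/mol and the bromo member one of 2.9 kcal/mol, a gap of 5.1 kcal/mol with the bromo member as the lower.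

In free energy the calculation gives 20.6 kcal/mol for the hydrogen member and 15.8 kcal/mol for the bromo member; between the two lies a gap of 4.8 kcal/mol, the bromo member being the lower.

Going from electronic energy to free energy, the barrier of the hydrogen member moves by +12.6 kcal/mol, that of the bromo member by +12.9 kcal/mol; the gap, the bromo member's barrier less the hydrogen member's, goes from -5.1 kcal/mol to -4.8 kcal/mol: a move of 0.3 kcal/mol.

Taking the counted pairs of the class together, 70 pairs of 61 reactions, the sizes of the moves have these medians: 13.1 kcal/mol for a barrier, 0.8 kcal/mol for a gap; for eight of ten gaps the move is 1.5 kcal/mol or less; of the 59 pairs whose gap is called in electronic energy, the order in free energy is the same in 46, the reverse in none and too close to call in 13; this pair is among those counted.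

For a further pair of this class, the estimate of the gap in free energy is the gap in electronic energy, to within 1.5 kcal/mol in eight cases of ten; a barrier by itself moves by 13.1 kcal/mol in the median, at least twice as far as a gap (0.8 kcal/mol); how true the harmonic treatment is lies outside these numbers.

For this pair the gap's move is 0.3 kcal/mol: within the 1.5 kcal/mol that covers eight cases of ten; and the order stands: the lower barrier is the bromo member's in electronic energy and in free energy.

How often such an estimate holds was counted on some computed cases of the class; for further cases it may hold less often.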